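Note to self: what can be said about this barrier before anything is computed for this molecule? Start from the drawings and see how far they carry.

The reactant is `C/[C:2](C[C:5](=O)[NH2:9])=[CH:1]/O`, the product `C[C@:2]1([C@H:1](O)[NH2:9])C[C:5]1=O`. In the reactant, C2 and C1 are the two carbons of a double bond. C1 carries an oxygen with its hydrogen, C2 carries a methyl group and a methylene group, and that methylene leads on to C5, the amide carbon, which holds N9. In the product N9 sits on C1, next to the oxygen that was already there, and C5 is bonded to C2. So C5-N9 breaks, N9-C1 forms and C5-C2 forms. C2, the methylene carbon and C5 now make a three-membered ring as drawn, with the oxygen of the former amide still double-bonded to C5. C2-C1 drops to a single bond. In short, the amino group walks from C5 to C1 while C5 takes hold of C2.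

The four reacting atoms C5, N9, C1 and C2 form a ring of four atoms at the transition state. How high does that come out, and where does the product end up?

On conventions: what follows is electronic energy at ωB97M-V/def2-TZVP on geometries from B3LYP-D3(BJ)/def2-SVP in the gas phase wherever nothing else is named, with each barrier counted from the minimum at the reactant end of the path. For this molecule the calculation finds a barrier of 75.7 kcal/mol in electronic energy above the minimum at the reactant end of the path at ωB97M-V/def2-TZVP//B3LYP-D3(BJ)/def2-SVP in the gas phase. The product side comes with a reaction energy of 41.7 kcal/mol in electronic energy between the minima at the two ends of the path at ωB97M-V/def2-TZVP//B3LYP-D3(BJ)/def2-SVP in the gas phase. As for where the saddle point lies on the path, this is a central transition state.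

Now back to the opening question. Which set of related reactions can lend a number?

The members of the class share this much: C5-C2 and N9-C1 form, C5-N9 breaks, and C2-C1 changes its bond order, from one reactant molecule, in the RGD1 data set, computed anew at B3LYP-D3(BJ)/def2-SVP. Nothing else is shared by rule. The numbers of the class are counted over the 32 reactions of this class from the RGD1 data set that we have computed anew, each with a path of our own that joins its two ends.

The anchor from that set is a median barrier of the class of 79.4 kcal/mol in electronic energy above the minimum at the reactant end of the path. It is a median, and it is not this reaction's barrier. Beside it stands a median reaction energy of the class of 41.6 kcal/mol in electronic energy.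

How does the card do for this molecule? Here the class card's estimate of 79.5 kcal/mol for the barrier in electronic energy above the minimum at the reactant end of the path at ωB97M-V/def2-TZVP//B3LYP-D3(BJ)/def2-SVP in the gas phase, made without this reaction, came out 3.8 kcal/mol too high. How far is such an estimate off in the count over the set? The check gives a mean absolute error of 11.9 kcal/mol for the card's own estimate of the barrier in electronic energy (the median of the other members), each member left out in turn.

Lengths next. The set has a median C5-C2 length of 1.62 Å at the transition states of the class, and a median C5-N9 length of 1.64 Å. For my molecule, bond by bond: the class card's estimate of 1.62 Å for C5-C2 at the transition state, made without this reaction, came out 0.49 Å too short. Then the class card's estimate of 1.90 Å for N9-C1 at the transition state, made without this reaction, came out 0.18 Å too long. And the class card's estimate of 1.66 Å for C5-N9 at the transition state, made without this reaction, came out 0.12 Å too long. The optimised saddle point itself has lengths of 2.11 Å for C5-C2 and 1.72 Å for N9-C1 and 1.54 Å for C5-N9 at the transition state.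

How far has the bonding changed there? For the wording, bond orders are Wiberg bond orders in the IAO basis, at B3LYP-D3(BJ)/def2-SVP. Of the two new bonds, at the transition state, C5-C2 is less advanced than N9-C1. For nitrogen's two partners, at the transition state, N9-C1 is further along than C5-N9.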